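Question: for the step `CC[C@@H]1[C@@H](C(=O)OC)[C@:7]2(C)[N:6]=[CH:1][C@H:2]1[N:4]=[N:9]2>>CC[C@@H]1[C@@H](C(=O)OC)[C:7](C)=[N:6][CH:1]=[CH:2]1.[N:4]#[N:9]`, which bonds change, where does the transition state lie, and how high is the barrier?

C7 carries a methyl group and is bonded to N6, to N9 and to the ring carbon that bears the ester group. C2 carries a hydrogen and is bonded to C1, to N4 and to the ring carbon that bears the ethyl group. C1 is double-bonded to N6, and N4 is double-bonded to N9. Two bonds break, C7-N9 and N4-C2, and N4 and N9 leave as dinitrogen. C7-N6 rises to a double bond, C2-C1 rises to a double bond, N4-N9 rises to a triple bond, and C1-N6 drops to a single bond.

The step drawn here, read from left to right, is a retro-Diels-Alder loss of dinitrogen from the bicyclic adduct of an azine and an alkene.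

The forecaster reasoned that a stretched C7-N9 would put positive character on C7, with help from the lone pair on N6 and from the alkyl substitution. The forecaster judged that C2 would get no comparable help from the imine carbon C1. It concluded that C7-N9 would change before N4-C2. It expected the path to run in two stages, with N4-C2 breaking behind the transition state. The forecaster reasoned that the conjugation developing along C7-N6 and C2-C1 would ease an otherwise demanding loss of dinitrogen. The forecaster thought that a strongly downhill step would argue against a late transition state. It concluded that the stretch needed in the leading bond would place the transition state in the middle of the path.

Energies are given in electronic energy at B3LYP-D3(BJ)/def2-SVP in the gas phase, unless something else is named, and a barrier is counted from the minimum at the reactant end of the path. The bond orders are of Wiberg's kind, in the IAO basis and the charges are IAO charges.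

Look at C7-N9 and N4-C2: 1% into the stretch of the path in which the bonds change, the electronic energy at B3LYP-D3(BJ)/def2-SVP in the gas phase stands at 1.4 kcal/mol above the minimum at the reactant end of the path; C7-N9 is 1.58 Å long (bond order 0.86), N4-C2 is 1.57 Å long (0.88).

Where does the transition state lie? The transition state lies at 26% of the stretch of the path in which the bonds change. The blind forecast that the transition state would be central does not hold: judged by how far the bond changes have come at the transition state, 38% on average (under 40% early, over 60% late), the transition state is early; the per cent of the stretch says where it lies on the way, which is another measure.

How high is that point? The climb comes out as a 10.3 kcal/mol barrier in electronic energy above the minimum at the reactant end of the path at ωB97M-V/def2-TZVP//B3LYP-D3(BJ)/def2-SVP in the gas phase. Beside it stands a 6.8 kcal/mol barrier in electronic energy above the minimum at the reactant end of the path at B3LYP-D3(BJ)/def2-SVP in the gas phase. The blind forecast of 28.0 kcal/mol for the barrier in electronic energy above the minimum at the reactant end of the path at B3LYP-D3(BJ)/def2-SVP in the gas phase was 21.2 kcal/mol too high.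

Do C7-N9 and N4-C2 change together or one after the other? The blind forecast that C7-N9 would change before N4-C2 along the path does not hold: along the path N4-C2 and C7-N9 change together. C7-N9 reaches half of its change at 34% of the stretch of the path in which the bonds change, and N4-C2 reaches half of its change at 34% of that stretch. At the transition state, N4-C2 and C7-N9 are about equally far along. As for the shape of the path, the blind forecast that the path would run in two stages does not hold: along the path the bonds change in one stage.

Now look again at C7-N9 and N4-C2: 73% into the stretch of the path in which the bonds change, the electronic energy at B3LYP-D3(BJ)/def2-SVP in the gas phase stands at 12.8 kcal/mol below the minimum at the reactant end of the path; C7-N9 is 2.26 Å long (bond order 0.11), N4-C2 is 2.29 Å long (0.12).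

The point at 73% of that stretch is not the path's end: its energy stands 22.0 kcal/mol above the minimum at the product end of the path. The calculation gives a reaction energy in electronic energy between the minima at the two ends of the path at B3LYP-D3(BJ)/def2-SVP in the gas phase that comes to -34.8 kcal/mol.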